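`Clc1ccccc1[C:9]#[N+:4][O-:5].[CH:8]#[CH:7]`

A benzene ring with a chlorine atom on the carbon next to its point of attachment sits on C9, and one hydrogen apiece sits on C7 and C8: `Clc1ccccc1[C:9]#[N+:4][O-:5].[CH:8]#[CH:7]>>Clc1ccccc1-[c:9]1[n:4][o:5][cH:7][cH:8]1`. As drawn, from left to right, this step is a 1,3-dipolar cycloaddition of a nitrile oxide to an alkyne. The molecule on the left, `[O-:5][N+:4]#[C:9]c1ccccc1Cl`, is the nitrile oxide: its chain of C9, N4 and O5 is drawn with a triple bond from C9 to N4 and a single bond from N4 to O5, with a formal plus charge on N4 and a formal minus charge on O5. The molecule on the right, `[CH:8]#[CH:7]`, is acetylene, a triple bond between C8 and C7 with those two hydrogens as its only substituents. Its two ends are alike as drawn, so one ring product can be drawn. Two new bonds are needed: C9-C8 forms at the carbon end of the chain, and O5-C7 forms at the oxygen end. These close a five-membered ring of C9, N4, O5, C7 and C8 in the product, `Clc1ccccc1-[c:9]1[cH:8][cH:7][o:5][n:4]1`, which carries no formal charges. C9-N4 and C8-C7, triple bonds in the starting molecules, are drawn there as ring bonds. No structure was relaxed in a solvent model: each such model acts on the gas-phase geometries as they are; the barriers told here are electronic energies, all at B3LYP-D3(BJ)/def2-SVP; each barrier stands above the separated molecules. This step has a barrier of 10.8 kcal/mol in the gas phase and one of 12.4 kcal/mol in a conductor-like polarizable continuum model of acetonitrile, a shift of +1.6 kcal/mol with the change of medium. Looking at all 285 counted steps of this class, this change of medium moves the barrier by +2.0 kcal/mol in the median; +1.1 kcal/mol to +2.9 kcal/mol covers eight of ten steps; this step, itself counted, lies within that span. When a further step of the class is taken up, add 2.0 kcal/mol to the value in the gas phase, and the result estimates that step's barrier in the conductor-like model of acetonitrile; the margin on that is 0.9 kcal/mol, the farthest that the span runs from its median; such a margin leaves the continuum model's own error aside. On the present step 10.8 kcal/mol plus 2.0 kcal/mol comes out at 12.8 kcal/mol; computed in the conductor-like model of acetonitrile, the barrier is 12.4 kcal/mol, and that leaves 0.4 kcal/mol, inside the margin; with nothing added the gap would be 1.6 kcal/mol.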